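The bonds to be made and broken go by the atom labels of the reaction as drawn: `FC(F)(F)[C:1]1=[C:8](C(F)(F)F)[C@@:5]2(C3OCCO3)O[C@@H:7]1[CH:4]=[CH:9]2>>FC(F)(F)[c:1]1[c:8](C(F)(F)F)[c:5](C2OCCO2)o[cH:7]1.[CH:9]#[CH:4]`. As drawn, from left to right, this step is a retro-Diels-Alder loss of an alkyne from a 7-oxanorbornadiene to a furan. Two bonds break, C5-C9 and C7-C4, and the product side has no new bond between atoms that are apart in the reactant.

The reactant is a bicyclic molecule, a six-membered carbon ring spanned by one oxygen bridge. C5 and C7 are its bridgehead carbons, and each is bonded to the bridging oxygen. Two links of two carbons each lie between them: the double bond C8-C1, with C8 on C5 and C1 on C7, and the double bond C4-C9, with C9 on C5 and C4 on C7. C1 and C8 each carry a trifluoromethyl group, and C4 and C9 each carry one hydrogen. C5 carries a dioxolane ring, attached through the carbon that lies between the two oxygen atoms of that ring, and C7 carries a hydrogen.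

The product side holds two separate molecules. One is the furan, a five-membered ring of four carbons and one oxygen. The other is ethyne, made up of C4, C9 and their two hydrogens. C5 and C7 are stereocentres in the reactant, each with four bonded neighbours; in the furan each has three. With the furan written in localised bonds, C5-C8 rises to a double bond, C1-C7 rises to a double bond and C8-C1 drops to a single bond, while C4-C9 rises to a triple bond in ethyne.

By reaction energy is meant the difference between the separate, relaxed molecules of the two sides; the geometries come from B3LYP-D3(BJ)/def2-SVP and stay the same at both levels; all energies are electronic energies in the gas phase. This step's reaction energy reads 16.2 kcal/mol at B3LYP-D3(BJ)/def2-SVP and 11.1 kcal/mol at B3LYP-D3(BJ)/def2-TZVP: the reaction energy shifts by -5.1 kcal/mol. In this class, with 242 steps counted, the shift has a median of -4.5 kcal/mol, eight of ten from -6.1 kcal/mol to -3.8 kcal/mol; among those counted, this step lies inside that span. For a further step of this class, take 4.5 kcal/mol off the value at B3LYP-D3(BJ)/def2-SVP, and the result estimates that step's reaction energy at B3LYP-D3(BJ)/def2-TZVP; 1.6 kcal/mol is the margin (how far that span reaches from its median); what the margin covers is the shift's spread among the counted steps, not the error of either level. This step by the rule: 16.2 kcal/mol less 4.5 kcal/mol comes to 11.7 kcal/mol, where B3LYP-D3(BJ)/def2-TZVP gives 11.1 kcal/mol, 0.6 kcal/mol away, inside the margin.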